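`Br[c:5]1[n:6][n:2][cH:1][n:9][n:3]1.CO[C:8]#[CH:4]`

What does trading the bromine on C5 for a 4-bromophenyl group do to this step, at its barrier and at its transition state? Let us put the bromo member on the board with its reacting atoms labelled: `Br[c:5]1[n:6][n:2][cH:1][n:9][n:3]1.CO[C:8]#[CH:4]>>CO[C:8]1=[CH:4][C@@H:1]2[N:2]=[N:6][C@@:5]1(Br)[N:3]=[N:9]2`. The ring `Br[c:5]1[n:6][n:2][cH:1][n:9][n:3]1` meets the alkyne `[CH:4]#[C:8]OC`. C8, the alkyne carbon that bears the methoxy group, bonds to C5, and C4, the alkyne carbon that bears hydrogen, bonds to C1. Two bonds form, then: C5-C8 and C1-C4. The 4-bromophenyl member keeps that alkyne and brings `Brc1ccc(-[c:5]2[n:6][n:2][cH:1][n:9][n:3]2)cc1` to it. There the bromine stands at the para position of a phenyl ring, and C5 holds a carbon of that ring. The change sits directly on a reacting atom: C5 gains a bond and carries the varied group, while C1 holds its hydrogen in both members.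

Does the barrier move at all? Does the bond at C5 respond, or the bond at C1, or both? Where does charge sit on the reacting carbons? We leave those open and start with the energy. Here the level is ωB97M-V/def2-TZVP//B3LYP-D3(BJ)/def2-SVP in the gas phase, energies are told in electronic energy and a barrier is measured from the separated molecules, save where something else is named. In the calculation, from the bromo member to the 4-bromophenyl member the barrier in electronic energy above the separated molecules at ωB97M-V/def2-TZVP//B3LYP-D3(BJ)/def2-SVP in the gas phase goes up by 1.1 kcal/mol, from 16.0 kcal/mol to 17.1 kcal/mol.

Now we look at the two transition states. By bond order is meant the Wiberg bond order in the IAO basis, by charge the IAO charge, at B3LYP-D3(BJ)/def2-SVP. We begin with C5-C8, the bond at the atom carrying the group. The share of its change in bond order that C5-C8 has made at the transition state of the 4-bromophenyl member, 23%, is larger than that at the transition state of the bromo member, 14%. Then we turn to C1-C4, at the atom with the hydrogen: the share of its change in bond order that C1-C4 has made at the transition state of the 4-bromophenyl member, 36%, is smaller than that at the transition state of the bromo member, 44%. Within the bromo member, at the transition state of the bromo member, C5-C8 is less advanced than C1-C4. Along the path, the transition state is early in both members.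

Where does the step end? The reaction energy in electronic energy between the separate, relaxed molecules of the two sides at ωB97M-V/def2-TZVP//B3LYP-D3(BJ)/def2-SVP in the gas phase for the bromo member, -48.1 kcal/mol, is lower than that for the 4-bromophenyl member, -45.7 kcal/mol.

Back at the transition states, we go through the reacting carbons one at a time. On C5 itself, the charge on C5 at the transition state of the 4-bromophenyl member, 0.17 e, is more positive than that at the transition state of the bromo member, 0.06 e. On C1, the charge on C1 at the transition state of the bromo member, 0.08 e, and that at the transition state of the 4-bromophenyl member, 0.06 e, are about the same. On C8, the carbon with the methoxy group, the charge on C8 at the transition state of the 4-bromophenyl member, 0.19 e, is more negative than that at the transition state of the bromo member, 0.23 e.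

Does the charge on C8 go along with the barrier here?

In this pair the lower barrier in electronic energy above the separated molecules at ωB97M-V/def2-TZVP//B3LYP-D3(BJ)/def2-SVP in the gas phase goes with the more positive charge on C8 at the transition state.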